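In the reactant `C/[C:5]([N:6]=[N+:4]=[N-:7])=[N:1]\c1ccc(-c2ccncc2)cc1`, C5 carries a methyl group and is joined by a double bond to N1 and by a single bond to N6. N6 is the inner nitrogen of an azide group, the chain N6, N4, N7, with the formal positive charge on the central atom N4 and the formal negative charge on the terminal atom N7. N1 carries the aryl group: a benzene ring that bears, para to N1, a pyridine ring attached at the carbon opposite its ring nitrogen. The double bond as drawn places this aryl group on the same side as the methyl group on C5, which leaves the azide group on the side of N1 that carries no substituent.

The reaction as drawn is `C/[C:5]([N:6]=[N+:4]=[N-:7])=[N:1]\c1ccc(-c2ccncc2)cc1>>C[c:5]1[n:6][n:4][n:7][n:1]1-c1ccc(-c2ccncc2)cc1`. N1 and N7 stand at the two ends of the chain N1, C5, N6, N4, N7, so a bond between them closes a ring. That new bond is N1-N7, the one bond that forms. In the same step C5-N6 gains double-bond character and N1-C5 and N6-N4 each drop to a single bond. N4-N7, the bond to the terminal atom of the azide chain, stays in the product as a ring bond. The product `C[c:5]1[n:6][n:4][n:7][n:1]1-c1ccc(-c2ccncc2)cc1` is a tetrazole, a five-membered ring of one carbon and four nitrogens, and as drawn it bears no formal charges. The methyl group stays on C5 and the aryl group stays on N1. No atom leaves and no hydrogen moves, so reactant and product are isomers.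

Each number in a solvent rests on single points at the gas-phase geometries, in electronic energy at B3LYP-D3(BJ)/def2-SVP, and is set against the gas phase; the barrier is counted from the minimum at the reactant end of the path; up to 0.5 kcal/mol counts as about the same. The calculation finds a barrier of 14.4 kcal/mol in the gas phase for this ring closure. Acetonitrile lowers the barrier by 0.7 kcal/mol in the conductor-like model and lowers it by 1.4 kcal/mol in SMD. Toluene lowers the barrier by 0.4 kcal/mol in the conductor-like model and lowers it by 1.0 kcal/mol in SMD: the first counts as about the same as in the gas phase. Acetonitrile and toluene leave the barrier about where the other does, 0.3 kcal/mol apart, both in the conductor-like model. The path in question joins the open azide chain on one side to the closed tetrazole on the other. By charge is meant the IAO charge. The labelled atoms are C5 and N1 of the imine unit and N6, N4 and N7 of the azide group; at them N1-N7 forms, and C5-N6, N1-C5 and N4-N7 change their bond order, as does N6-N4 in the drawing. Signs aside, the labelled atoms bear 0.26 e less charge at the transition state than at the reactant end of the path. Take 100 steps computed alike whose labelled atoms bear over 0.10 e less charge, signs aside, at the transition state: acetonitrile in the conductor-like model lowers the barrier in 31 of them, leaves it about the same in 35 and raises it in 34; this step is among the 31 with the lower barrier; in SMD acetonitrile lowers this step's barrier.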